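`FC(F)[C:9]#[N+:5][S-:8].C/[CH:4]=[N:6]/c1ccc(Cl)cc1`

Look at the bonds to be made and broken among the labelled atoms C9, N5, S8, C4 and N6 in this drawing: `FC(F)[C:9]#[N+:5][S-:8].C/[CH:4]=[N:6]/c1ccc(Cl)cc1>>C[C@H:4]1[S:8][N:5]=[C:9](C(F)F)[N:6]1c1ccc(Cl)cc1`. As drawn, from left to right, this step is a 1,3-dipolar cycloaddition of a nitrile sulfide to an imine. On the left stand two molecules. One is a nitrile sulfide: C9 carries a difluoromethyl group and is triply bonded to N5, N5 carries a formal plus charge and is bonded to S8, and S8 carries a formal minus charge. The other is an imine: C4 carries a methyl group and a hydrogen and is doubly bonded to N6, and N6 carries a para-chlorophenyl group. On the right stands one neutral molecule with a five-membered ring made of C4, S8, N5, C9 and N6. Two new bonds appear there: C9-N6 forms, joining the nitrile carbon to the imine nitrogen, and S8-C4 forms, joining the sulfur end to the imine carbon. C9-N5 drops to a double bond. N6-C4 drops to a single bond. No two atoms bonded on the left end up apart on the right. The formal charges on N5 and S8 are gone in the drawing of the product. C4 now bears four different groups, namely hydrogen, methyl, S8 and N6, and the product is drawn as one of its two mirror forms. N6 now has three single bonds, to C4, to C9 and to the aryl ring. Each reaction energy is taken between the separate, relaxed molecules of the two sides; the energies are electronic, in the gas phase; the geometries come from B3LYP-D3(BJ)/def2-SVP and stay the same at both levels. This step's reaction energy is -47.3 kcal/mol at B3LYP-D3(BJ)/def2-SVP and -41.8 kcal/mol at B3LYP-D3(BJ)/def2-TZVP: a shift of +5.5 kcal/mol. Over 69 counted steps of this class, the same change of level shifts the reaction energy by +5.1 kcal/mol in the median, by +3.6 kcal/mol to +6.6 kcal/mol in eight of ten; among those counted, this step lies inside that span. For a further step of this class, add 5.1 kcal/mol to the value at B3LYP-D3(BJ)/def2-SVP, and the result estimates that step's reaction energy at B3LYP-D3(BJ)/def2-TZVP, with a margin of 1.5 kcal/mol, that span's farthest reach from its median; the margin tells how well the one level can stand in for the other in this class, not how accurate either is. For this step the rule yields -47.3 kcal/mol plus 5.1 kcal/mol, that is -42.2 kcal/mol, where B3LYP-D3(BJ)/def2-TZVP gives -41.8 kcal/mol; the difference, 0.4 kcal/mol, is inside the margin. This step's reaction energy is better taken from ωB97M-V/def2-TZVP, which on the same geometries gives -53.0 kcal/mol.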